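`COc1ccc([C:1]2=[C:7](C)[CH2:6][S@:8](=O)[O:5][CH2:9]2)cc1>>COc1ccc([C:1]([C:7](C)=[CH2:6])=[CH2:9])cc1.O=[S:8]=[O:5]`

`C[C:7]1=[C:1](c2c(F)c(F)c(F)c(F)c2F)[CH2:9][O:5][S@:8](=O)[CH2:6]1>>C[C:7]([C:1](c1c(F)c(F)c(F)c(F)c1F)=[CH2:9])=[CH2:6].O=[S:8]=[O:5]`

Read from left to right, both reactions drawn here are of one class: each is a retro-hetero-Diels-Alder loss of sulfur dioxide from a sultine to a diene.

The ring is the same in both reactions: six atoms, running C1, C7, C6, S8, O5, C9 and back to C1. C1 and C7 share the ring's carbon-carbon double bond, and C7 carries a methyl group. C6 and C9 are methylene carbons. S8 stands between C6 and O5 and carries one further oxygen outside the ring.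

In both the 4-methoxyphenyl member and the pentafluorophenyl member, two bonds break, C6-S8 and C9-O5, and no two atoms that start apart end up joined. Around the ring, C6-C7 rises to a double bond, C1-C9 rises to a double bond, O5-S8 rises to a double bond, and C7-C1 drops to a single bond.

One group is changed, and it sits on C1. In the 4-methoxyphenyl member, C1 carries a benzene ring with a methoxy group on the carbon opposite the point of attachment. In the pentafluorophenyl member, C1 carries a benzene ring with fluorine on all five remaining carbons. C1 is itself a ring atom of the sultine. Neither breaking bond touches it, and its neighbour C9 is the carbon that gives up O5.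

Each reaction gives sulfur dioxide, built from S8, O5 and the outer oxygen, and a diene with its double bonds at C6-C7 and C1-C9. The diene keeps the methyl group on C7 and the changed group on C1.

A barrier means, for both members, the height above the reactant at its lowest located minimum; two barriers that lie 1.0 kcal/mol or less apart count as too close to call; the level and the medium stay the same throughout: B3LYP-D3(BJ)/def2-SVP, in the gas phase; both kinds of energy are asked on one set of geometries, optimised at B3LYP-D3(BJ)/def2-SVP, with the harmonic frequencies from there; 298.15 K and 1 atm, ideal gas, are the conditions of the free energies. In electronic energy the barrier is 18.0 kcal/mol for the 4-methoxyphenyl member and 20.5 kcal/mol for the pentafluorophenyl member; the gap is 2.5 kcal/mol, and the lower barrier is the 4-methoxyphenyl member's. In free energy, the 4-methoxyphenyl member has a barrier of 16.6 kcal/mol and the pentafluorophenyl member one of 18.7 kcal/mol, a gap of 2.1 kcal/mol with the 4-methoxyphenyl member as the lower. The barriers move by -1.4 kcal/mol for the 4-methoxyphenyl member and by -1.8 kcal/mol for the pentafluorophenyl member between electronic energy and free energy: the gap (the pentafluorophenyl member's barrier less the 4-methoxyphenyl member's) goes from +2.5 kcal/mol to +2.1 kcal/mol and so moves by 0.4 kcal/mol. With 240 pairs of 221 reactions of this class counted, by size, the median move is 2.0 kcal/mol for a barrier and 0.3 kcal/mol for a gap, and eight gaps of ten move by 0.6 kcal/mol or less; counted over the 117 pairs whose gap is called in electronic energy: the same order in free energy in 109, the other order in none, too close to call in 8; the count holds this pair too. Should a further pair of this class come up, the gap in electronic energy stands for the gap in free energy, give or take 0.6 kcal/mol in eight cases of ten; a barrier by itself moves by 2.0 kcal/mol in the median, at least twice as far as a gap (0.3 kcal/mol); what is counted is how the change of the kind of energy carries through a pair, not the error of the harmonic treatment. This pair's gap moves by 0.4 kcal/mol, within the 0.6 kcal/mol that eight of ten keep; and the order stands: the lower barrier is the 4-methoxyphenyl member's in electronic energy and in free energy.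

How often such an estimate holds was counted on some computed cases of the class; for further cases it may hold less often.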